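Let us start with what stands on the board: `C[CH2:9][OH:3].CCC[C:5](C1CC1)=[O:4]>>C[CH:9]=[O:3].CCC[C@@H:5](C1CC1)[OH:4]`. On the left, C9 carries a methyl group, O3 and two hydrogens, one of them H9, and O3 carries H3. In the other molecule, the carbonyl carbon C5 carries a propyl chain and a three-membered ring, and O4 is double-bonded to it. Now we read across the arrow. H9-C9 breaks and H9-C5 forms. O3-H3 breaks and H3-O4 forms. C9-O3 rises to a double bond, and C5-O4 drops to a single bond. Two bonds form and two break, and all four involve a hydrogen that moves between the two molecules.

The step drawn here, read from left to right, is an uncatalysed transfer of two hydrogens from an alcohol to a carbonyl group.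

So we have two questions to write at the top of the board. How high is the saddle point of this step? And when we hold the structures and change only the level, how far does that number differ?

The saddle point and the minima on both sides are optimised at B3LYP-D3(BJ)/def2-SVP, and every other level we take up here is a single point on those structures. Energies are given in electronic energy at B3LYP-D3(BJ)/def2-SVP in the gas phase and a barrier is counted from the separated molecules, unless something else is named. For the climb itself, the calculation gives a barrier that comes to 22.4 kcal/mol above the separated molecules, in electronic energy at B3LYP-D3(BJ)/def2-SVP in the gas phase. Across the arrow we write a reaction energy that comes to 6.4 kcal/mol between the separate, relaxed molecules of the two sides, in electronic energy at B3LYP-D3(BJ)/def2-SVP in the gas phase.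

Now we keep the functional and change the basis set, which brings us to B3LYP-D3(BJ)/def2-TZVP. We write down a barrier that comes to 27.7 kcal/mol above the separated molecules, in electronic energy at B3LYP-D3(BJ)/def2-TZVP//B3LYP-D3(BJ)/def2-SVP in the gas phase. With B3LYP-D3(BJ)/def2-SVP as the reference, B3LYP-D3(BJ)/def2-TZVP//B3LYP-D3(BJ)/def2-SVP gives a barrier, counted from the separated molecules, that is 5.3 kcal/mol higher, in electronic energy in the gas phase. For the two sides of the arrow, this column holds a reaction energy that comes to 6.4 kcal/mol between the separate, relaxed molecules of the two sides, in electronic energy at B3LYP-D3(BJ)/def2-TZVP//B3LYP-D3(BJ)/def2-SVP in the gas phase.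

Then we keep that basis set and change the functional, and the next column belongs to PBE0-D3(BJ)/def2-TZVP. Its entry for the climb is a barrier that comes to 24.6 kcal/mol above the separated molecules, in electronic energy at PBE0-D3(BJ)/def2-TZVP//B3LYP-D3(BJ)/def2-SVP in the gas phase. With B3LYP-D3(BJ)/def2-SVP as the reference, PBE0-D3(BJ)/def2-TZVP//B3LYP-D3(BJ)/def2-SVP gives a barrier, counted from the separated molecules, that is 2.2 kcal/mol higher, in electronic energy in the gas phase. Beneath it we enter a reaction energy that comes to 6.5 kcal/mol between the separate, relaxed molecules of the two sides, in electronic energy at PBE0-D3(BJ)/def2-TZVP//B3LYP-D3(BJ)/def2-SVP in the gas phase.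

What about another functional on the basis set of the optimisation? That is ωB97X-D/def2-SVP, and here the climb is a barrier that comes to 25.8 kcal/mol above the separated molecules, in electronic energy at ωB97X-D/def2-SVP//B3LYP-D3(BJ)/def2-SVP in the gas phase. With B3LYP-D3(BJ)/def2-SVP as the reference, ωB97X-D/def2-SVP//B3LYP-D3(BJ)/def2-SVP gives a barrier, counted from the separated molecules, that is 3.4 kcal/mol higher, in electronic energy in the gas phase. The two sides of the step now stand at a reaction energy that comes to 6.1 kcal/mol between the separate, relaxed molecules of the two sides, in electronic energy at ωB97X-D/def2-SVP//B3LYP-D3(BJ)/def2-SVP in the gas phase.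

One column remains, M06-2X/6-311+G(d,p), which has both its own functional and its own basis set. The calculation arrives at a barrier that comes to 30.1 kcal/mol above the separated molecules, in electronic energy at M06-2X/6-311+G(d,p)//B3LYP-D3(BJ)/def2-SVP in the gas phase. For the step from left to right, we note a reaction energy that comes to 6.0 kcal/mol between the separate, relaxed molecules of the two sides, in electronic energy at M06-2X/6-311+G(d,p)//B3LYP-D3(BJ)/def2-SVP in the gas phase. With B3LYP-D3(BJ)/def2-SVP as the reference, M06-2X/6-311+G(d,p)//B3LYP-D3(BJ)/def2-SVP gives a barrier, counted from the separated molecules, that is 7.7 kcal/mol higher, in electronic energy in the gas phase.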